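What can be read off the structures before any number is consulted? The enol `C[C:7](C)=[CH:1]O` carries two methyl groups on C7 and a hydroxyl group on C1, and these two carbons share a double bond. The other molecule, `N=[C:2]=[O:5]`, has its carbon C2 set between a nitrogen and the oxygen O5, doubly bonded to each. In the product `[H]/N=[C:2]1/[O:5][C@@H:1](O)[C:7]1(C)C` the atoms C7, C2, O5 and C1 make up a ring of four. Two bonds form, C7-C2 and C1-O5. As drawn, C7-C1 drops to a single bond, and C2-O5 drops to a single bond as well.

What would one make of this from the drawings alone? The forecaster reasoned that the hydroxyl oxygen on C1 and the methyl groups on C7 feed the double bond, so that C7 should be the attacking carbon. It thought that C2, flanked by two heteroatoms, would be the site of attack, and that O5 would take up the negative charge. The carbon-carbon bond was therefore expected to develop first, and the oxygen should swing over to C1 only afterwards. The forecaster pictured a separate closing phase on the descent, so that the path would run in two stages. It reasoned that a saddle point ruled by the first bond, with the ring still open, should sit in the central region of the path. The forecaster judged that closing such a ring without a solvent to ease charge separation should cost something, and it expected the substituents to help.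

Each of these points needs a number. Two conventions have to be fixed beforehand: bond orders are Wiberg bond orders in the IAO basis, and energies are given in electronic energy at B3LYP-D3(BJ)/def2-SVP in the gas phase, unless something else is named, and a barrier is counted from the complex of the two partners.

Where do the two forming bonds stand on the way up? In the calculation, 23% into the stretch of the path in which the bonds change, the electronic energy at B3LYP-D3(BJ)/def2-SVP in the gas phase stands at 32.5 kcal/mol above the complex of the two partners; C7-C2 is 2.06 Å long (bond order 0.23), C1-O5 is 2.36 Å long (0.03).

The next thing to look at is the same pair of bonds beside the top of the profile, where 49% into that stretch the energy stands at 44.9 kcal/mol; C7-C2 is 1.76 Å long (bond order 0.61), C1-O5 is 2.17 Å long (0.18).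

On the sequence of the two bonds: the blind forecast that C7-C2 would change before C1-O5 along the path holds: along the path C1-O5 lags behind C7-C2. The forecast that the path would run in two stages does not hold: the path has a single stage. As for the place of the saddle point, the forecast that the transition state would be central holds: judged by how far the bond changes have come, the transition state is central.

How high is the top itself? The path has a barrier of 45.0 kcal/mol in electronic energy above the complex of the two partners at B3LYP-D3(BJ)/def2-SVP in the gas phase. A single-point energy on the same geometry yields a barrier of 45.9 kcal/mol in electronic energy above the complex of the two partners at ωB97M-V/def2-TZVP//B3LYP-D3(BJ)/def2-SVP in the gas phase. Concerning the height, the blind forecast of 27.0 kcal/mol for the barrier in electronic energy above the complex of the two partners at B3LYP-D3(BJ)/def2-SVP in the gas phase lies 18.0 kcal/mol under the calculated value.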